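A: On seeing `Brc1ccc(/[CH:4]=[CH:7]\[CH2:8][O:6][CH:9]=[CH2:1])cc1`, the forecaster thought of a sigmatropic shift of an allyl vinyl ether. The drawn product is `Brc1ccc([C@@H:4]([CH2:1][CH:9]=[O:6])[CH:7]=[CH2:8])cc1`. C1-C4 forms, O6-C8 breaks, and the ether oxygen ends as the oxygen of an aldehyde.

B: Where does the aryl ring stand?

A: On C4, one end of the new bond. The forecaster reasoned that C4 would have to give up its conjugation with the neighbouring double bond, and it thought that this should push the barrier above that of an unsubstituted case.

B: Did it see anything working the other way?

A: The forecaster argued that the aryl group could steady radical or cationic character arising at C4 while the carbon-oxygen bond lets go. It expected the breaking bond to be stretched and the forming bond to be still distant.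

B: And the boat arrangement of the six reacting atoms?

A: The forecaster thought that the boat would suffer eclipsing across the forming bond and, mistakenly, a flagpole contact between the aryl group and the vinyl ether terminus; the flagpole positions are in fact on C7 and C9. It reasoned that the cis double bond should shrink the usual gap between chair and boat. The bromine was thought to be a remote spectator. From all this it expected a boat barrier above the chair of a simple parent.

B: What look did it give the transition state?

A: The forecaster pictured bond breaking as the stronger part of a roughly synchronous change, and it judged that the position would be central.

B: Then the geometry. What does the optimised saddle point have for the forming bond?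

A: A ring of six atoms in a boat shape, with C1-C4 measuring 2.50 Å at the transition state. The forecast of 2.35 Å for C1-C4 came out 0.15 Å too short, which counts as a hit.

B: Where does that bond end?

A: The path finishes with C1-C4 measuring 1.54 Å at the product end of the path.

B: Now the carbon-oxygen bond.

A: It starts with O6-C8 measuring 1.42 Å at the reactant end of the path, and the saddle point shows O6-C8 measuring 2.04 Å at the transition state. On this distance, the forecast of 1.98 Å for O6-C8 came out 0.06 Å too short, which counts as a hit.

B: How far have the two bonds come in bond order?

A: A word on the convention: bond orders are Wiberg bond orders in the IAO basis and charges are IAO charges, at B3LYP-D3(BJ)/def2-SVP. By that count C1-C4 has made 27% of its change in bond order at the transition state, and O6-C8 has made 64% of its change in bond order. Bond breaking leads, as forecast, but the change is less synchronous than the forecaster pictured.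

B: What about the four bonds that only change order?

A: The calculation finds a C9-O6 bond order of 1.44 and a C8-C7 bond order of 1.47. Beside them stand a C1-C9 bond order of 1.50 and a C7-C4 bond order of 1.45.

B: And the mean of the forming and the breaking bond?

A: Here on average the two forming and breaking bonds stand at 46% of their change in bond order. As to the position along the path, the blind forecast that the transition state would be central holds: the transition state is central.

B: Is it a true saddle point?

A: It carries a single imaginary frequency of 375i cm-1.

B: How high is it, and counted from where?

A: For that, energies are given in electronic energy at ωB97X-D/def2-SVP//B3LYP-D3(BJ)/def2-SVP in the gas phase, unless something else is named, and a barrier is counted from the reactant at its lowest located minimum. The climb through the boat comes out as a 42.1 kcal/mol barrier in electronic energy above the reactant at its lowest located minimum at ωB97X-D/def2-SVP//B3LYP-D3(BJ)/def2-SVP in the gas phase. The blind forecast of 33.0 kcal/mol for the barrier in electronic energy above the reactant at its lowest located minimum at ωB97X-D/def2-SVP//B3LYP-D3(BJ)/def2-SVP in the gas phase came out 9.1 kcal/mol too low.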